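`C1CC1[C:3]#[CH:9].C[BH:6]C`

Start with what sits on the atoms that react. The alkyne carbon C3 carries a cyclopropyl group, and its neighbour C9 is the end of the chain, with one hydrogen on it. The cyclopropyl group is a ring of three carbons. Boron, B6, carries two methyl groups and the hydrogen H6. The step as drawn is `C1CC1[C:3]#[CH:9].C[BH:6]C>>C[B:6](C)/[CH:9]=[CH:3]/C1CC1`. Two bonds form, C9-B6 and C3-H6, and B6-H6 breaks. The triple bond C9-C3 ends up as a double bond in the product.

The step drawn here, read from left to right, is a hydroboration of an alkyne by a free monomeric borane, boron and hydrogen adding to one side over four centres.

From these structures alone, what should the climb cost? The forecaster reasoned that the two methyl groups on boron would lower its Lewis acidity. It expected a barrier above the very low values of the parent borane but still within an easy range. The forecaster judged the cyclopropyl group compact enough to leave the approach to the triple bond open. The forecaster reasoned that this group would also help with the small positive charge on the internal carbon. For the energy of the whole step, the forecaster weighed a weak pi bond and a boron-hydrogen bond against a strong carbon-boron bond and a carbon-hydrogen bond. It expected a strongly exothermic step.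

The level is ωB97M-V/def2-TZVP//B3LYP-D3(BJ)/def2-SVP in the gas phase and the energies are given in electronic energy, unless something else is named; a barrier is counted from the separated molecules.

For the saddle point the calculation finds a barrier of 1.6 kcal/mol in electronic energy above the separated molecules at ωB97M-V/def2-TZVP//B3LYP-D3(BJ)/def2-SVP in the gas phase. On the height of the climb, the blind forecast of 8.0 kcal/mol for the barrier in electronic energy above the separated molecules at ωB97M-V/def2-TZVP//B3LYP-D3(BJ)/def2-SVP in the gas phase lies 6.4 kcal/mol over the calculated value. Take the other zero on the path, and the same saddle point carries a barrier of 5.9 kcal/mol in electronic energy above the complex of the two partners at ωB97M-V/def2-TZVP//B3LYP-D3(BJ)/def2-SVP in the gas phase.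

Now go through the kinds of energy, one at a time, for this one saddle point. Going from electronic energy to electronic energy with zero-point energy at B3LYP-D3(BJ)/def2-SVP in the gas phase raises the barrier, counted from the separated molecules, by 1.9 kcal/mol. The saddle point then stands at a barrier of 3.5 kcal/mol in electronic energy with zero-point energy above the separated molecules at ωB97M-V/def2-TZVP//B3LYP-D3(BJ)/def2-SVP in the gas phase. Going from electronic energy to enthalpy at B3LYP-D3(BJ)/def2-SVP in the gas phase moves the barrier, counted from the separated molecules, by 1.0 kcal/mol, which counts as about the same. Next comes a barrier of 2.6 kcal/mol in enthalpy above the separated molecules at ωB97M-V/def2-TZVP//B3LYP-D3(BJ)/def2-SVP in the gas phase.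

The free energy of activation is the difference in free energy between the transition state and the starting molecules, the quantity that fixes how fast a step goes at a given temperature.

Going from electronic energy to free energy (harmonic, 1 atm) at B3LYP-D3(BJ)/def2-SVP in the gas phase raises the barrier, counted from the separated molecules, by 13.8 kcal/mol. The step now shows a barrier of 15.4 kcal/mol in free energy (harmonic, 1 atm) above the separated molecules at ωB97M-V/def2-TZVP//B3LYP-D3(BJ)/def2-SVP in the gas phase. Handling the low modes separately gives a barrier of 15.8 kcal/mol in free energy (low modes after Grimme, 1 atm) above the separated molecules at ωB97M-V/def2-TZVP//B3LYP-D3(BJ)/def2-SVP in the gas phase. Changing the standard state gives a barrier of 13.5 kcal/mol in free energy (harmonic, 1 M) above the separated molecules at ωB97M-V/def2-TZVP//B3LYP-D3(BJ)/def2-SVP in the gas phase. With both changes in place, the calculation arrives at a barrier of 13.9 kcal/mol in free energy (low modes after Grimme, 1 M) above the separated molecules at ωB97M-V/def2-TZVP//B3LYP-D3(BJ)/def2-SVP in the gas phase.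

The path ends at the product `CB(C)/C=C/C1CC1`. The step has a -52.0 kcal/mol reaction energy in electronic energy between the separate, relaxed molecules of the two sides at ωB97M-V/def2-TZVP//B3LYP-D3(BJ)/def2-SVP in the gas phase. The blind forecast of -38.0 kcal/mol for the reaction energy in electronic energy between the separate, relaxed molecules of the two sides at ωB97M-V/def2-TZVP//B3LYP-D3(BJ)/def2-SVP in the gas phase lies 14.0 kcal/mol over the calculated value. The path has a -46.3 kcal/mol reaction energy in electronic energy between the minima at the two ends of the path at ωB97M-V/def2-TZVP//B3LYP-D3(BJ)/def2-SVP in the gas phase. The geometry method gives a -49.4 kcal/mol reaction energy in electronic energy between the minima at the two ends of the path at B3LYP-D3(BJ)/def2-SVP in the gas phase.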